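`C[N-:7][N+:1]#[C:9]c1ccc(F)cc1.COC[C:5]#[CH:4]>>COC[c:5]1[c:9](-c2ccc(F)cc2)[n:1][n:7](C)[cH:4]1`

`C[N-:7][N+:1]#[C:9]c1ccc(F)cc1.CCO[C:5]#[CH:4]>>CCO[c:5]1[c:9](-c2ccc(F)cc2)[n:1][n:7](C)[cH:4]1`

The two reactions shown share their class: either one, taken from left to right as drawn, is a 1,3-dipolar cycloaddition of a nitrile imine to an alkyne.

Both the methoxymethyl member and the ethoxy member have one nitrile imine on the left-hand side: a chain of C9, N1 and N7, with a triple bond C9-N1, a fluorophenyl ring on C9, a methyl group on N7, a formal positive charge on N1 and a formal negative charge on N7. Beside it stands an alkyne with the triple bond C5-C4 and a hydrogen on C4. The right-hand side of each reaction is one molecule, built around a five-membered ring of C5, C9, N1, N7 and C4. Two bonds are new there: C9-C5 forms between the nitrile imine carbon and one alkyne carbon, and N7-C4 forms between the methyl-bearing nitrogen and the other alkyne carbon. No bond between two atoms breaks, but C9-N1 and C5-C4 are triple bonds on the left-hand side only, and ring bonds join the same atoms on the right-hand side. The formal charges on N1 and N7 are absent on the right-hand side. The one group that changes from member to member sits on C5. In the methoxymethyl member it is a methoxymethyl group, bound to C5 through its methylene carbon, with the oxygen one atom beyond. In the ethoxy member it is an ethoxy group, bound to C5 through its oxygen. On both sides of each reaction the group stands directly on an atom whose bonds change; on the right-hand side, C5 is the ring atom between C9 and C4.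

Only the kind of energy changes; level and medium stay B3LYP-D3(BJ)/def2-SVP and the gas phase; right-hand side less left-hand side, taken between the separate, relaxed molecules of the two sides: that is either member's reaction energy; lower means more negative or less positive, and a lower member is named only where the two differ by more than 1.0 kcal/mol; structures are not part of the comparison: reactants and products are those of B3LYP-D3(BJ)/def2-SVP, and so are the harmonic frequencies; free energy is meant at 298.15 K, with each molecule as an ideal gas at 1 atm; where two molecules become one, the free motion of two is traded for vibration in one, and the entropy so lost puts the reaction energy in free energy above the electronic one.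

In electronic energy the reaction energy of the methoxymethyl member is -115.1 kcal/mol and that of the ethoxy member -116.6 kcal/mol, so that the ethoxy member lies 1.5 kcal/mol lower.

Taken in free energy, the reaction energy is -94.6 kcal/mol in the methoxymethyl member's case and -95.9 kcal/mol in the ethoxy member's; the difference comes to 1.3 kcal/mol, and the lower value belongs to the ethoxy member.

The difference, the ethoxy member's reaction energy less the methoxymethyl member's, is itself a reaction energy: that of a formal exchange, the ethoxy member's reaction run forwards and the methoxymethyl member's run backwards.

As the kind of energy changes, the methoxymethyl member's reaction energy shifts by +20.5 kcal/mol, the ethoxy member's by +20.7 kcal/mol; that takes the difference from -1.5 kcal/mol to -1.3 kcal/mol: a change of 0.2 kcal/mol.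

The count for this class covers 114 pairs built from 136 reactions: by size, reaction energies shift by 19.5 kcal/mol in the median and differences change by 0.4 kcal/mol; eight in ten differences change by no more than 1.0 kcal/mol; a lower member can be named in electronic energy in 87 pairs: in free energy the same member is lower in 83, the other in 1, and the call is too close in 3; that count includes this pair.

For one more pair from the class, estimate the difference in free energy by the one in electronic energy; eight times out of ten the two lie within 1.0 kcal/mol; in 83 of the 87 ranked pairs the lower member stays the same; one reaction energy alone shifts by 19.5 kcal/mol in the median, at least double the 0.4 kcal/mol of a difference; the accuracy of the harmonic treatment is not what these counts test.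

This pair's own difference changes by 0.2 kcal/mol between the two settings, within the rule's 1.0 kcal/mol; the ethoxy member stays the lower member, in electronic energy and in free energy.

How often such an estimate holds was counted on some computed cases of the class; for further cases it may hold less often.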